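Notes to myself on the azide and the alkene. At the reactant end of the path every bond is as drawn, in the azide `C=C[N:4]=[N+:2]=[N-:6]` and in the alkene `CS(=O)(=O)[C:5](C)=[CH2:9]`. In the azide, N4 carries the vinyl group and is joined to N2, and N2 is joined to N6, the terminal nitrogen of the chain. In the alkene, C5 carries a methyl group and a methylsulfonyl group, and C9 is the methylene end of the double bond. The step as drawn is `C=C[N:4]=[N+:2]=[N-:6].CS(=O)(=O)[C:5](C)=[CH2:9]>>C=C[N:4]1[N:2]=[N:6][CH2:9][C@@:5]1(C)S(C)(=O)=O`. The step drawn here, read from left to right, is a 1,3-dipolar cycloaddition of an azide to an alkene.

Reading the two sides against each other: on the right N4 is bonded to C5 and N6 is bonded to C9, so two bonds form, N4-C5 and N6-C9. C5-C9 drops to a single bond. N4-N2 drops to a single bond as well. The five atoms N4, N2, N6, C9 and C5 make up a five-membered ring in the drawn product, with the vinyl group still on N4 and the methyl and methylsulfonyl groups both on C5. C9 is now a methylene group in that ring, joined to N6. So the drawing gives the bonds and leaves the energies open.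

What follows is electronic energy at B3LYP-D3(BJ)/def2-SVP in the gas phase, with each barrier counted from the complex of the two partners, wherever nothing else is named. The bond orders are of Wiberg's kind, in the IAO basis and the charges are IAO charges.

The atoms to watch are N4 with C5 and N6 with C9, and in the calculation at 27% of the stretch of the path in which the bonds change, the electronic energy at B3LYP-D3(BJ)/def2-SVP in the gas phase is 13.8 kcal/mol above the complex of the two partners, with N4-C5 at 2.31 Å (bond order 0.15), N6-C9 at 2.28 Å (0.19).

Where does the transition state lie? 46% of the stretch of the path in which the bonds change lies before the transition state.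

How high is the climb to it? The calculation gives a barrier of 16.8 kcal/mol at B3LYP-D3(BJ)/def2-SVP in the gas phase, in electronic energy, above the complex of the two partners. Next to it stands a barrier of 21.6 kcal/mol at ωB97M-V/def2-TZVP//B3LYP-D3(BJ)/def2-SVP in the gas phase, in electronic energy, above the complex of the two partners.

How far have the bond changes come at the transition state? Judged by how far the bond changes have come at the transition state, 37% on average (under 40% early, over 60% late), the transition state is early; the per cent of the stretch says where it lies on the way, which is another measure. The path runs in one stage.

Then, beyond the saddle point, the atoms to read are once more N4 with C5 and N6 with C9, as computed: at 96% of the stretch of the path in which the bonds change, the electronic energy at B3LYP-D3(BJ)/def2-SVP in the gas phase is 11.5 kcal/mol below the complex of the two partners, with N4-C5 at 1.62 Å (bond order 0.87), N6-C9 at 1.51 Å (0.97). At 96% of that stretch the path is not yet at its end: the energy there lies 9.3 kcal/mol above the minimum at the product end of the path. Overall the step has a -20.8 kcal/mol reaction energy at B3LYP-D3(BJ)/def2-SVP in the gas phase, in electronic energy, between the minima at the two ends of the path.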